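The bonds to be made and broken can be read from the labels of the drawn step, `c1cc([C@H:3]2O[CH2:7][CH:1]=[CH:8]2)ccn1>>c1cc(-[c:3]2o[cH:7][cH:1][cH:8]2)ccn1.[H][H]`. As drawn, from left to right, this step is a loss of dihydrogen from a five-membered ring (a 1,4-elimination across the ring). The new bond is H3-H7, which joins two hydrogen atoms from the ring into a molecule of dihydrogen, the smaller of the two products. H3-C3 breaks, and C7-H7 breaks. The left side holds a single neutral molecule, a dihydrofuran: a five-membered ring of one oxygen and four carbons, with C8-C1 as its one drawn double bond. The larger product is a furan bearing a pyridine ring. In the drawing of that furan, C8-C1 drops to a single bond, C3-C8 rises to a double bond, and C1-C7 rises to a double bond. C3 and C7 are the two ring carbons next to the oxygen. In the reactant, C3 carries H3 and the pyridine ring, attached through the carbon opposite the pyridine nitrogen, and it is a stereocentre. On the product side, C3 carries no hydrogen and the stereocentre is gone. C7 begins as a methylene carbon, with H7 and one further hydrogen, and ends as a ring carbon with one hydrogen.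

The class is one in which one molecule becomes two; the geometries, the harmonic frequencies and the energies all come from one level, B3LYP-D3(BJ)/def2-SVP in the gas phase; the two reaction energies told here are taken between the separate, relaxed molecules of the two sides, as the product side's energy less the reactant side's; free energies are for ideal gases at 298.15 K, each species at 1 atm. In electronic energy the reaction energy is 7.2 kcal/mol, in free energy -6.8 kcal/mol: this step's correction comes to -14.0 kcal/mol. -8.0 kcal/mol is the entropy term by itself: splitting one molecule into two trades vibration for translation and rotation; zero-point energy and thermal enthalpy make up the other -6.0 kcal/mol of the correction. Whatever the class, over 8,144 computed steps in which one molecule becomes two, the largest with 24 non-hydrogen atoms, around a median of -15.1 kcal/mol, four in five of the corrections lie from -17.1 kcal/mol to -13.3 kcal/mol; for a similar step of a class not counted here: take 15.1 kcal/mol off its electronic reaction energy; margin 2.0 kcal/mol. That margin comes from the steps counted, most of which lose a small molecule, and does not hold for every class: many steps that split a molecule take off about 18 kcal/mol. Within the class, over 210 counted steps, the correction has its median at -14.7 kcal/mol; -15.8 kcal/mol to -14.0 kcal/mol holds four of five; the step told here stands at the upper end of that range. The reaction energy in free energy of a further step of this class is estimated by its electronic reaction energy less 14.7 kcal/mol, the margin being 1.1 kcal/mol (how far that range reaches from its median); the margins told here describe the correction's spread, not the reaction energy's accuracy. On this step, by the count of molecules alone, 7.2 kcal/mol less 15.1 kcal/mol gives -7.9 kcal/mol, 1.1 kcal/mol from the computed -6.8 kcal/mol: inside the count's margin of 2.0 kcal/mol. Worked with the class's median, 7.2 kcal/mol less 14.7 kcal/mol comes to -7.5 kcal/mol, 0.7 kcal/mol from the computed -6.8 kcal/mol, inside the class's margin of 1.1 kcal/mol; on this step the class's rule is the closer of the two.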